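`C[N:1]([CH2:7][O:3]N)[CH2:6]C`

Look at C6-O3, C6-N1, C7-O3 and C7-N1 in this step, `C[N:1]([CH2:7][O:3]N)[CH2:6]C>>C[N:1]=[CH2:7].C[CH2:6][O:3]N`: which of them have to be made, and which have to be broken? By its class are meant the steps of two public data sets, computed anew, that share its pattern of bonds formed, broken and changed in order between the same elements. Start with what you have on the left, one neutral molecule with no ring. It is a tertiary amine: N1 carries three carbon groups. One is a methyl group, one is an ethyl group joined through its methylene carbon C6, and one is the methylene carbon C7. What links nitrogen to oxygen here? C7 does, with N1 on one side and O3 on the other. O3 in turn carries an amino group. So what stands at the reacting atoms beyond the bonds in question? C6 has its methyl group and two hydrogens, C7 has two hydrogens, N1 has its methyl group, and O3 has its amino group. All of these are carried across as drawn.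

Now read the right-hand side, where you find two neutral molecules. What has to change to get there? C6-O3 forms, and this is the one new single bond: O3 now bears the ethyl group beside its amino group. C6-N1 breaks, which takes the ethyl group off nitrogen. C7-O3 breaks, and C7-N1 rises to a double bond, so N1 now bears its methyl group and a methylene end. Where do these four atoms stand at the saddle point? There N1, C6, O3 and C7 form a ring of four atoms.

Geometries from B3LYP-D3(BJ)/def2-SVP; on them electronic energies in the gas phase, barriers from the minimum at the reactant end of the path. Between M06-2X/def2-TZVP and ωB97M-V/def2-TZVP this step's barrier moves by -3.4 kcal/mol: from 92.0 kcal/mol to 88.6 kcal/mol. Among the 143 steps of its class computed alike the median move is -3.2 kcal/mol; between -3.8 kcal/mol and -2.0 kcal/mol lie eight of ten: this step lies inside that span. In eight of ten or more of these steps the class's median, added to the barrier at M06-2X/def2-TZVP, gave the barrier at ωB97M-V/def2-TZVP to within 1.2 kcal/mol: on a next step of the class computed alike allow for that much. This step's own sum, 88.8 kcal/mol, misses its barrier at ωB97M-V/def2-TZVP by 0.2 kcal/mol: within the allowance; taken as it is, the barrier at M06-2X/def2-TZVP misses that at ωB97M-V/def2-TZVP by 3.4 kcal/mol; this step is itself among the 143 steps counted.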